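The question is how high the barrier of this step stands and from what zero and level that number is counted.

The reaction as drawn is `O=[N+]([O-])c1ccc([N:4]=[N+:8]=[N-:1])cc1.FC(F)(F)C[C:9]#[CH:3]>>O=[N+]([O-])c1ccc(-[n:4]2[n:8][n:1][cH:3][c:9]2CC(F)(F)F)cc1`. On the left, N4 carries a para-nitrophenyl ring and is bonded to N8, while N1 is the free end of the azide chain. C9 carries the trifluoroethyl group, and C3 carries a hydrogen. Two bonds form, N4-C9 and N1-C3. The product is a five-membered ring with the para-nitrophenyl ring and the trifluoroethyl group on adjacent atoms. As drawn, from left to right, this step is a 1,3-dipolar cycloaddition of an azide to an alkyne.

The forecaster reasoned that the nitro group and the trifluoromethyl group would each draw density from their own partner, which should leave the two poorly matched. It reasoned that the alkyne would have to bend and the azide give up its linearity with little help from charge transfer. The forecaster expected the adjacent placing of the two groups to raise the barrier slightly. The forecaster reasoned that trading two pi bonds for two sigma bonds would release energy, and it expected the new ring to add to that gain.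

Here the level is ωB97M-V/def2-TZVP//B3LYP-D3(BJ)/def2-SVP in the gas phase, energies are told in electronic energy and a barrier is measured from the separated molecules, save where something else is named. The step has a barrier that comes to 20.4 kcal/mol in electronic energy above the separated molecules at ωB97M-V/def2-TZVP//B3LYP-D3(BJ)/def2-SVP in the gas phase. As to the height of this climb, the blind forecast of 26.0 kcal/mol for the barrier in electronic energy above the separated molecules at ωB97M-V/def2-TZVP//B3LYP-D3(BJ)/def2-SVP in the gas phase proved 5.6 kcal/mol too high.

The two partners also form a complex at the reactant end of the path. That second zero yields a barrier that comes to 25.9 kcal/mol in electronic energy above the complex of the two partners at ωB97M-V/def2-TZVP//B3LYP-D3(BJ)/def2-SVP in the gas phase. The saddle point is the same in both counts, and the zero alone has moved. Counted from the complex of the two partners the barrier in electronic energy at B3LYP-D3(BJ)/def2-SVP in the gas phase is 7.4 kcal/mol higher than counted from the separated molecules. One caution: in a basis of this size each partner borrows the other's basis functions once the two are close, which lowers the complex and the transition state by a few kcal/mol against the separated molecules (basis-set superposition).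

Now the level of theory, with the structures left as they are. One set of structures, the saddle point and the minima on both sides as optimised at B3LYP-D3(BJ)/def2-SVP, gives a barrier in electronic energy above the separated molecules in the gas phase of 13.7 kcal/mol at B3LYP-D3(BJ)/def2-SVP, 18.8 kcal/mol at B3LYP/6-31G(d), 22.4 kcal/mol at ωB97X-D/def2-TZVP and 20.4 kcal/mol at ωB97M-V/def2-TZVP. From B3LYP-D3(BJ)/def2-SVP to B3LYP/6-31G(d)//B3LYP-D3(BJ)/def2-SVP the barrier, counted from the separated molecules, rises by 5.1 kcal/mol; both barriers are in electronic energy in the gas phase. From B3LYP-D3(BJ)/def2-SVP to ωB97X-D/def2-TZVP//B3LYP-D3(BJ)/def2-SVP the barrier, counted from the separated molecules, rises by 8.7 kcal/mol; both barriers are in electronic energy in the gas phase.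

What remains is where the step leads. The path ends with a reaction energy of -63.8 kcal/mol in electronic energy between the minima at the two ends of the path at ωB97M-V/def2-TZVP//B3LYP-D3(BJ)/def2-SVP in the gas phase. The geometry's own level gives a reaction energy of -61.6 kcal/mol in electronic energy between the minima at the two ends of the path at B3LYP-D3(BJ)/def2-SVP in the gas phase. The two sides show a reaction energy of -69.8 kcal/mol in electronic energy between the separate, relaxed molecules of the two sides at ωB97M-V/def2-TZVP//B3LYP-D3(BJ)/def2-SVP in the gas phase. The blind forecast of -55.0 kcal/mol for the reaction energy in electronic energy between the separate, relaxed molecules of the two sides at ωB97M-V/def2-TZVP//B3LYP-D3(BJ)/def2-SVP in the gas phase proved 14.8 kcal/mol too high.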